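`C[C:8](=O)[N:9](N)[C:1](N)=[O:5]`

Student: If a paper quotes one barrier for this acyl shift, how does that number differ between levels of theory?

Tutor: Begin with the ring of four reacting atoms at the saddle point: C8, N9, C1 and O5. In the reactant `C[C:8](=O)[N:9](N)[C:1](N)=[O:5]` the acetyl carbon C8 is bonded to N9, and N9 also carries an amino group and the carbamoyl carbon C1, whose carbonyl oxygen is O5. In the product `C[C:8](=O)[O:5]/[C:1](N)=[N:9]/N` the acetyl group sits on O5. The drawn structures tell us which bonds are involved. C8-O5 forms. N9-C8 breaks. N9-C1 rises to a double bond, and C1-O5 drops to a single bond. The acetyl group passes from nitrogen to oxygen across the carbamoyl carbon, and the four atoms close the ring on the way.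

Now to your question. The saddle point and the minima on both sides of it were optimised at B3LYP-D3(BJ)/def2-SVP, and the other levels are single points on those structures. Before any energy we need a convention: barriers are counted from the minimum at the reactant end of the path; unless something else is named they are given in electronic energy, in the gas phase, at B3LYP-D3(BJ)/def2-SVP.

What is open, then? What does the dispersion term contribute to the climb? What does the change to ωB97M-V/def2-TZVP do to it? And how high is the barrier at each level?

The shifts come first. Starting with the correction inside the geometry's own level, at B3LYP-D3(BJ)/def2-SVP, in electronic energy, the D3(BJ) dispersion term moves the barrier, counted from the minimum at the reactant end of the path, by 0.9 kcal/mol, which counts as about the same. For the other question, the calculation finds that going from B3LYP-D3(BJ)/def2-SVP to ωB97M-V/def2-TZVP//B3LYP-D3(BJ)/def2-SVP, in electronic energy in the gas phase, lowers the barrier, counted from the minimum at the reactant end of the path, by 1.9 kcal/mol.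

Then the barriers themselves, in the same order. The geometry's own level yields a 44.8 kcal/mol barrier in electronic energy above the minimum at the reactant end of the path at B3LYP-D3(BJ)/def2-SVP in the gas phase. With the dispersion term left out there is a 43.9 kcal/mol barrier in electronic energy above the minimum at the reactant end of the path at B3LYP/def2-SVP//B3LYP-D3(BJ)/def2-SVP in the gas phase. The third level has a 42.9 kcal/mol barrier in electronic energy above the minimum at the reactant end of the path at ωB97M-V/def2-TZVP//B3LYP-D3(BJ)/def2-SVP in the gas phase.

You may also ask where the product end of the path lies. The computed answer at the geometry's own level is a reaction energy in electronic energy between the minima at the two ends of the path at B3LYP-D3(BJ)/def2-SVP in the gas phase that comes to 29.2 kcal/mol. Next stands a reaction energy in electronic energy between the minima at the two ends of the path at B3LYP/def2-SVP//B3LYP-D3(BJ)/def2-SVP in the gas phase that comes to 28.4 kcal/mol. The remaining level has a reaction energy in electronic energy between the minima at the two ends of the path at ωB97M-V/def2-TZVP//B3LYP-D3(BJ)/def2-SVP in the gas phase that comes to 25.6 kcal/mol.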